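`CO[B:4](OC)[CH2:7][C:8]#[CH:1].[CH2:6]=[O:2]>>CO[B:4](OC)[O:2][CH2:6][CH:1]=[C:8]=[CH2:7]`

`CO[B:4](OC)[CH2:7][C:8]#[CH:1].CC[CH:6]=[O:2]>>CC[C@@H:6]([CH:1]=[C:8]=[CH2:7])[O:2][B:4](OC)OC`

Taken from left to right as drawn, each of the two reactions is a propargylboration of an aldehyde, in which the far end of the triple bond takes the carbonyl carbon over a ring of six.

Single change between the two: the group on C6 is hydrogen in the hydrogen member and ethyl in the ethyl member. Left-hand side in both: two molecules. One is the boron compound, with B4 bearing two methoxy groups and C7, and C7 joined to C8 of the C1-C8 triple bond. The other is the aldehyde with its C6-O2 double bond: formaldehyde in the hydrogen member, propanal in the ethyl member. Right-hand side in both: one molecule, an allene, with C1, C8 and C7 in a row joined by two double bonds, C1 attached to C6, C6 to O2, and O2 to B4. New on the right: C1-C6 and B4-O2. Gone: C7-B4. Of the bonds present on both sides, C8-C7 rises to a double bond, C1-C8 drops to a double bond, and O2-C6 drops to a single bond. The changed group sits directly on C6, an atom whose bonds change: on the left on the carbonyl carbon, on the right on the carbon between C1 and O2.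

For both members the reaction energy is taken between the separate, relaxed molecules of the two sides, right-hand side less left-hand side; the four numbers rest on the structures optimised in the gas phase; reaction energies are ranked with their signs, the more negative being the lower, and not ranked at 1.0 kcal/mol or less apart; the reaction energies compared are electronic ones, from the single level B3LYP-D3(BJ)/def2-SVP.

The reaction energies in the gas phase are -53.0 kcal/mol (the hydrogen member) and -47.1 kcal/mol (the ethyl member); the difference comes to 5.9 kcal/mol, and the lower value belongs to the hydrogen member.

The hydrogen member has a reaction energy of -49.6 kcal/mol in a conductor-like polarizable continuum model of acetonitrile, the ethyl member one of -42.9 kcal/mol: the hydrogen member is lower in reaction energy by 6.7 kcal/mol.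

Run the ethyl member's reaction forwards and the hydrogen member's backwards, on paper: the energy of that exchange is the ethyl member's reaction energy less the hydrogen member's.

Putting the conductor-like model of acetonitrile in place of the gas phase shifts the hydrogen member's reaction energy by +3.4 kcal/mol and the ethyl member's by +4.2 kcal/mol; the difference was +5.9 kcal/mol and becomes +6.7 kcal/mol: a change of 0.8 kcal/mol.

In this class, where 37 pairs of 41 reactions are counted, 0.4 kcal/mol is the median size of a difference's change, 3.5 kcal/mol that of a reaction energy's shift; in eight pairs out of ten the change is 0.8 kcal/mol or less; for the 26 pairs that can be ranked in the gas phase, the ranking in the conductor-like model of acetonitrile is the same in 26, reversed in none and too close to call in none; this pair was itself counted for the class.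

For a pair of the class that was not counted, no correction is applied: the difference in the gas phase is taken over in the conductor-like model of acetonitrile, and eight times out of ten that misses by 0.8 kcal/mol or less; the ranking is kept in 26 of 26 ranked pairs; one reaction energy alone shifts by 3.5 kcal/mol in the median, at least double the 0.4 kcal/mol of a difference; whether the continuum model is right in itself, these counts do not say.

This pair's own difference changes by 0.8 kcal/mol between the two settings, within the rule's 0.8 kcal/mol; the ranking is the same both times: the hydrogen member lies lower in the gas phase and in the conductor-like model of acetonitrile.

How often such an estimate holds was counted on some computed cases of the class; for further cases it may hold less often.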